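Start with what you can see on the page, before any energy comes into it. Here is the fluoro member as drawn: `F/[CH:1]=[CH:5]/[CH:6]=[CH2:8].C1CC([CH:9]=[O:4])C1>>F[C@H:1]1[CH:5]=[CH:6][CH2:8][C@H:9](C2CCC2)[O:4]1`. Which groups sit on the reacting atoms? Look at the diene `F/[CH:1]=[CH:5]/[CH:6]=[CH2:8]`. Its carbon C1 carries one hydrogen and the fluoro group, C5 and C6 each carry one hydrogen, and C8, joined to C6, carries two hydrogens. Now look at the aldehyde `[O:4]=[CH:9]C1CCC1`. Its carbonyl carbon C9 carries one hydrogen and a cyclobutyl ring, and O4 is the oxygen doubly bonded to it.

What has to happen? Two bonds form, C8-C9 and C1-O4. Along the way C6-C5 rises to a double bond, while C5-C1 drops to a single bond, C8-C6 drops to a single bond and C9-O4 drops to a single bond. The product `F[C@H:1]1[CH:5]=[CH:6][CH2:8][C@H:9](C2CCC2)[O:4]1` has a six-membered ring of five carbons and one oxygen. In that ring O4 stands between C1 and C9, and the one double bond lies between C5 and C6. At the transition state of each member the reacting atoms form a ring of six atoms.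

What differs from member to member? Only the group on C1. Beside the fluoro diene you have `[CH2:8]=[CH:6]/[CH:5]=[CH:1]/SC` with a methylthio group, `[CH2:8]=[CH:6]/[CH:5]=[CH:1]/C(C)=O` with an acetyl group and `[CH2:8]=[CH:6]/[CH:5]=[CH:1]/C` with a methyl group. The labels stay the same in all four, so C1 is always the carbon that bears the varied group and takes the new bond to O4. You can sort the groups by the atom that joins them to C1: fluorine in the fluoro member, sulfur in the methylthio member, carbon in the acetyl and methyl members. The acetyl member alone brings a carbonyl group of its own, right next to C1.

So how might the four rank, judging from the drawings alone? The forecaster reasoned that C8 would attack C9 well ahead of the oxygen closing onto C1. It pictured positive charge spreading over C1, C5 and C6, with the largest share on C1. The forecaster argued that a group feeding electron density into C1 would ease the climb and that a group drawing density away would make it harder. The sulfur lone pair should stabilise that charge best, so the methylthio member should have the lowest barrier. The methyl group should come next as a weak donor. The forecaster judged that the inductive pull of fluorine would outweigh its lone pair and put the fluoro member above the methyl member. The acetyl group should drain density from the diene and should lose its conjugation as C1 pyramidalizes, and that member should have the highest barrier.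

How high are the barriers, then? The level is ωB97M-V/def2-TZVP//B3LYP-D3(BJ)/def2-SVP in the gas phase, the energies are given in electronic energy and a barrier is counted from the separated molecules, unless something else is named. Each member's transition state is the exo one; the endo paths are not compared here. The blind forecast that the barriers would rise in the order the methylthio member, the methyl member, the fluoro member and the acetyl member holds as far as the calculation tells them apart: in rising order of the barrier in electronic energy above the separated molecules at ωB97M-V/def2-TZVP//B3LYP-D3(BJ)/def2-SVP in the gas phase: the methylthio member, 21.6 kcal/mol; the fluoro member, 22.8 kcal/mol, and the methyl member, 23.2 kcal/mol, about the same; the acetyl member, 26.2 kcal/mol. The four barriers span a range of 4.6 kcal/mol between the lowest and the highest value of the barrier in electronic energy above the separated molecules at ωB97M-V/def2-TZVP//B3LYP-D3(BJ)/def2-SVP in the gas phase in the series.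

What else changes from member to member? Begin with the energy of the two sides of the reaction. In rising order of the reaction energy in electronic energy between the separate, relaxed molecules of the two sides at ωB97M-V/def2-TZVP//B3LYP-D3(BJ)/def2-SVP in the gas phase: the fluoro member, -37.3 kcal/mol; the methylthio member, -30.7 kcal/mol; the methyl member, -28.1 kcal/mol; the acetyl member, -26.1 kcal/mol. Does the reaction energy go along with the barrier here? Among the four members, in four of the five pairs that differ in both, the lower barrier in electronic energy above the separated molecules at ωB97M-V/def2-TZVP//B3LYP-D3(BJ)/def2-SVP in the gas phase goes with the lower reaction energy between the separate, relaxed molecules of the two sides, in the other one with the higher.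

Now turn to the geometry of the saddle points, where you can watch the two new bonds in the making. The optimised structures give 2.07 Å for C8-C9 and 2.02 Å for C1-O4 at the transition state of the fluoro member, then 1.94 Å for C8-C9 and 2.18 Å for C1-O4 at the transition state of the methylthio member. Next come 1.98 Å for C8-C9 and 2.08 Å for C1-O4 at the transition state of the acetyl member, then 2.04 Å for C8-C9 and 2.05 Å for C1-O4 at the transition state of the methyl member. Does the C8-C9 distance at the transition state go along with the barrier? Among the four members, in three of the five pairs that differ in both, the lower barrier in electronic energy above the separated molecules at ωB97M-V/def2-TZVP//B3LYP-D3(BJ)/def2-SVP in the gas phase goes with the shorter C8-C9 distance at the transition state, in the other two with the longer: the two do not go one way together.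

How far has each new bond come at the saddle point? The bond orders are of Wiberg's kind, in the IAO basis, at B3LYP-D3(BJ)/def2-SVP. Read the two new bonds as a pair, one member at a time, in the order you met the dienes. C8-C9 has made 45% of its change in bond order at the transition state of the fluoro member, and C1-O4 has made 31% of its change in bond order. Where on the path does that place the saddle point? The transition state of the fluoro member is early.

Move on to the methylthio group on C1. C8-C9 has made 53% of its change in bond order at the transition state of the methylthio member, and C1-O4 has made 26% of its change in bond order. Set the two side by side: at the transition state of the methylthio member, C8-C9 is further along than C1-O4. The transition state of the methylthio member is early.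

Now the acetyl group on C1. C8-C9 has made 51% of its change in bond order at the transition state of the acetyl member, and C1-O4 has made 34% of its change in bond order. Once again compare the pair: C8-C9 is further along than C1-O4 at the transition state of the acetyl member. The transition state of the acetyl member is central.

That leaves the methyl group on C1. C8-C9 has made 48% of its change in bond order at the transition state of the methyl member, and C1-O4 has made 34% of its change in bond order. The transition state of the methyl member is central.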